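What could the forecaster see, and what could it not? It could see the drawn structures and the bonds that change, and it could see no number of the calculation. The step as drawn is `C1C(CCN(C1)C(=O)CCNC(c1ccc(/C(N)=N\[H])cc1)=O)CO[C:8](=O)[O-:2].[CH3:5][Br:7]>>C(NC(c1ccc(/C(=N\[H])N)cc1)=O)CC(N1CCC(CO[C:8](=O)[O:2][CH3:5])CC1)=O.[Br-:7]`.

As drawn, the step is an SN2 attack on an alkyl halide by an alkyl carbonate anion.

What do the structures themselves show? The substrate carries a carbonate group at one end, where O2 bears the formal negative charge and is bonded to C8. That group is joined through a methylene group to a six-membered ring with one nitrogen. The other end of the substrate holds a benzene ring with an amidine group, and an amide stands in the chain between. The bromomethane has one carbon, C5, bonded to Br7. In the product O2-C5 has formed and C5-Br7 has broken.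

How high should the barrier be? The forecaster reasoned that charge shared between two oxygens would make this anion behave much like a carboxylate. It expected a nucleophile much less reactive than a localized alkoxide. The forecaster thought methyl the least hindered carbon and bromide a good leaving group. It expected a moderately exothermic step. The forecaster also thought that the flexible chain could bring the amide and amidine hydrogens to the charged carbonate, and that some of this contact should be lost as charge moved toward bromide. On balance it expected this to raise the barrier slightly.

What should the transition state look like? The forecaster reasoned that an exothermic step should give a transition state between slightly early and roughly central. It expected C5-Br7 to be stretched clearly past its usual length. It also expected O2-C5 to remain clearly longer than in the product.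

What are the lengths of the bond that breaks? The reactant shows a C5-Br7 separation of 1.96 Å in the path's first minimum, and the saddle point shows C5-Br7 of length 2.38 Å at the saddle. The guess of 2.35 Å for C5-Br7 ended up 0.03 Å too short.

And the bond that forms? The product has an O2-C5 length of 1.45 Å at the product end of the path, and the optimised saddle point has O2-C5 at 2.02 Å in the transition structure. The guess of 2.03 Å for O2-C5 proved 0.01 Å too long.

What do the bond orders add? The charges and the Wiberg bond orders were computed with GFN2-xTB. The saddle point has O2-C5 with a bond order of 0.32 at the saddle point and C5-Br7 with a bond order of 0.59. Within the carbonate group, the calculation gives C8-O2 with a bond order of 1.38.

What is the barrier? The structures and energies were obtained with OrbMol v2 (a neural network potential). Gas-phase electronic energy is meant, measured from the two partners' complex, unless said otherwise. The step as computed has a barrier that comes to 13.6 kcal/mol. The blind guess of 16.0 kcal/mol for the barrier came out 2.4 kcal/mol too high. The barrier belongs to a single starting conformer. The potential approximates ωB97M-V with def2-TZVPD.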